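Start with what is drawn: `C=C/[CH:2]=[N+:1](/C)[O-:4].C/[N:6]=[CH:9]/CC(F)(F)F>>C=C[C@H:2]1[N:1](C)[O:4][C@@H:9](CC(F)(F)F)[N:6]1C`. In the nitrone, C2 bears a vinyl group and is double-bonded to N1; N1 bears a methyl group and the positive formal charge, and O4 bears the negative one. In the imine, N6 bears a methyl group and is double-bonded to C9, and a methylene link joins C9 to the trifluoromethyl group. The step drawn here, read from left to right, is a 1,3-dipolar cycloaddition of a nitrone to an imine. C2-N6 and O4-C9 are the new bonds, and a ring of five atoms closes.

What, then, is the barrier of this step? Which kind of energy is meant, and where does the count begin? A careful reader fixes those terms ahead of any number: unless the sentence names something else, read every energy as electronic energy at ωB97M-V/def2-TZVP on geometries from B3LYP-D3(BJ)/def2-SVP in the gas phase and every barrier as measured from the separated molecules. For this saddle point, the calculation gives a 13.6 kcal/mol barrier in electronic energy above the separated molecules at ωB97M-V/def2-TZVP//B3LYP-D3(BJ)/def2-SVP in the gas phase.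

Is a bare electronic energy enough? Zero-point energy is the vibrational energy that a molecule keeps even in its lowest vibrational state. The saddle point then carries a 15.1 kcal/mol barrier in electronic energy with zero-point energy above the separated molecules at ωB97M-V/def2-TZVP//B3LYP-D3(BJ)/def2-SVP in the gas phase. What of enthalpy? Here the step has a 14.5 kcal/mol barrier in enthalpy above the separated molecules at ωB97M-V/def2-TZVP//B3LYP-D3(BJ)/def2-SVP in the gas phase. And free energy? The same saddle point stands at a 28.4 kcal/mol barrier in free energy (harmonic, 1 atm) above the separated molecules at ωB97M-V/def2-TZVP//B3LYP-D3(BJ)/def2-SVP in the gas phase. Does the treatment of the low modes matter? That treatment gives a 29.3 kcal/mol barrier in free energy (low modes after Grimme, 1 atm) above the separated molecules at ωB97M-V/def2-TZVP//B3LYP-D3(BJ)/def2-SVP in the gas phase. And the standard state? A change of standard state gives a 26.5 kcal/mol barrier in free energy (harmonic, 1 M) above the separated molecules at ωB97M-V/def2-TZVP//B3LYP-D3(BJ)/def2-SVP in the gas phase and a 27.4 kcal/mol barrier in free energy (low modes after Grimme, 1 M) above the separated molecules at ωB97M-V/def2-TZVP//B3LYP-D3(BJ)/def2-SVP in the gas phase.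

All of these start from the separated molecules. Yet the partners also form a complex, and the count may begin there. The saddle point then has a 20.6 kcal/mol barrier in electronic energy above the complex of the two partners at ωB97M-V/def2-TZVP//B3LYP-D3(BJ)/def2-SVP in the gas phase. Beside it stands a 23.1 kcal/mol barrier in free energy (low modes after Grimme, 1 atm) above the complex of the two partners at ωB97M-V/def2-TZVP//B3LYP-D3(BJ)/def2-SVP in the gas phase.

How far apart do the two zeros lie? Counted from the complex of the two partners the barrier in electronic energy at B3LYP-D3(BJ)/def2-SVP in the gas phase is 9.2 kcal/mol higher than counted from the separated molecules. The depth of the complex is no sharp number here: in a double-zeta basis close partners borrow each other's basis functions, and that lowers both the complex and the transition state by a few kcal/mol against the separated molecules.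

Where does the step lead? The path shows a reaction energy that comes to -6.5 kcal/mol in electronic energy between the minima at the two ends of the path at B3LYP-D3(BJ)/def2-SVP in the gas phase. The step has a reaction energy that comes to -13.8 kcal/mol in electronic energy between the minima at the two ends of the path at ωB97M-V/def2-TZVP//B3LYP-D3(BJ)/def2-SVP in the gas phase.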